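For the step `COC(=O)[N:8]=[N+:5]=[N-:9].C1CC1[CH:4]=[CH2:2]>>COC(=O)[N:8]1[N:5]=[N:9][C@H:4](C2CC2)[CH2:2]1`, how high is the barrier, how long are the two new bonds at the transition state, and what does that transition state look like?

On seeing the two structures the forecaster reasoned that no bond would break outright, and that the barrier would be set by the distortion of the azide and the alkene, offset by the orbital interaction between them. The step drawn here, read from left to right, is a 1,3-dipolar cycloaddition of an azide to an alkene. Partner A is `COC(=O)[N:8]=[N+:5]=[N-:9]`, which bears N5, N8 and N9, and partner B is `[CH2:2]=[CH:4]C1CC1`, which bears C2 and C4. N8 carries the ester group and N9 is the free end of the azide, while C2 is the methylene end of the alkene and C4 carries the cyclopropyl group. Two bonds must form, N8-C2 and N9-C4, and a ring of five atoms closes in the product, with N8, N5, N9, C4 and C2 as its members. N8-N5 and C2-C4 each drop to a single bond.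

The forecaster reasoned that the ester group on N8 would lower the empty orbital of the azide, and that the cyclopropyl group on C4 would raise the filled orbital of the alkene. It expected a decent electronic match, and it reasoned that the barrier should stay below that of a simple alkyl azide with an unactivated alkene. The forecaster argued that N8-C2 should be the shorter new bond at the transition state, with C2 as the terminal carbon. It reasoned that a partial positive charge on C4 would be stabilised by the cyclopropyl group, so that N9-C4 should stay the longer one. The forecaster pictured both distances above those of the finished single bonds and a bent azide. It concluded that the transition state would be central.

At the methylene end, the calculation finds an N8-C2 distance of 2.14 Å at the transition state. The forecast of 2.10 Å for N8-C2 proved 0.04 Å too short, which counts as a hit. Turning to the carbon that bears the cyclopropyl group, the optimised structure has an N9-C4 distance of 2.17 Å. The forecast of 2.32 Å for N9-C4 proved 0.15 Å too long, which counts as a hit. The finished ring has an N8-C2 distance of 1.46 Å at the product end of the path and an N9-C4 distance of 1.49 Å.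

For the bonding, bond orders are Wiberg bond orders in the IAO basis and charges are IAO charges, at B3LYP-D3(BJ)/def2-SVP. How far have the bonds come by the transition state? The saddle point shows an N8-C2 bond order of 0.32 at the transition state and an N9-C4 bond order of 0.35. Bonds already present in the partners come out at an N8-N5 bond order of 1.35, a C2-C4 bond order of 1.53 and an N5-N9 bond order of 2.14. N8-C2 has covered 33% of the way to its product bond order, and N9-C4 has covered 36% of the way to its product bond order. The two forming bonds have made 34% of their change in bond order on average, and the structure has a synchronicity of 0.97 at the transition state. Along the path the bonds change in one stage. The blind forecast that the transition state would be central does not hold: this is an early transition state. Between the two molecules, partner A has taken up 0.13 e of charge at the transition state, and partner B has given up 0.13 e of charge at the transition state.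

The question of height remains. For the energies, here the level is ωB97M-V/def2-TZVP//B3LYP-D3(BJ)/def2-SVP in the gas phase, energies are told in electronic energy and a barrier is measured from the separated molecules, save where something else is named. The frontier orbitals of the partners come next. The gap from the HOMO of partner A to the LUMO of partner B at B3LYP-D3(BJ)/def2-SVP, 8.5 eV, is larger than the gap from the HOMO of partner B to the LUMO of partner A at B3LYP-D3(BJ)/def2-SVP, 5.1 eV. Then comes the cost of bending each partner into its shape at the saddle point. The electronic distortion energy of partner A at B3LYP-D3(BJ)/def2-SVP in the gas phase, 23.6 kcal/mol, is larger than that of partner B, 6.3 kcal/mol. Against this cost stands an electronic interaction energy of -15.5 kcal/mol between the two distorted partners at the transition state at B3LYP-D3(BJ)/def2-SVP in the gas phase. Between the two ends of the step lies a reaction energy of -31.4 kcal/mol at ωB97M-V/def2-TZVP//B3LYP-D3(BJ)/def2-SVP in the gas phase, in electronic energy, between the separate, relaxed molecules of the two sides. The climb to the transition state comes out as a barrier of 14.5 kcal/mol at B3LYP-D3(BJ)/def2-SVP in the gas phase, in electronic energy, above the separated molecules. The second value for the climb is a barrier of 21.7 kcal/mol at ωB97M-V/def2-TZVP//B3LYP-D3(BJ)/def2-SVP in the gas phase, in electronic energy, above the separated molecules. The blind forecast of 18.0 kcal/mol for the barrier in electronic energy above the separated molecules at ωB97M-V/def2-TZVP//B3LYP-D3(BJ)/def2-SVP in the gas phase proved 3.7 kcal/mol too low.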